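Let us put the two reactants on the board and stay with them for a moment, with every bond still as drawn. On the left we have `CC/[CH:7]=[N+:8](/C)[O-:6]`. In it C7 carries an ethyl group and is double-bonded to N8, N8 carries a methyl group and a formal positive charge, and O6 sits on N8 with a formal negative charge. On the right we have `FC(F)(F)[C:2]#[CH:5]`, where C2 bears the trifluoromethyl group and C5 is the end with the hydrogen, and a triple bond joins the two. The product is `CC[C@@H:7]1[N:8](C)[O:6][CH:5]=[C:2]1C(F)(F)F`, a ring of five atoms as drawn.

What has to happen to get there? Two bonds form. C7-C2 is a new bond between the two carbon atoms, and O6-C5 is a new bond from the oxygen to the hydrogen-bearing end of the alkyne. Inside the partners, C7-N8 drops to a single bond, and C2-C5 goes from triple to double in the drawing. The trifluoromethyl group ends up on the ring carbon next to C7, and the ring oxygen is attached to C5.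

So we have our questions. Where do the atoms stand at the start of the stretch in which the bonds change? How high is the barrier, and where on the path does the top lie? Do the two new bonds change one after the other, or as a pair? And what does the ring look like at the product end?

Two conventions go up on the board, and then we can walk. On bonding, by bond order is meant the Wiberg bond order in the IAO basis. On energies, what follows is electronic energy at B3LYP-D3(BJ)/def2-SVP in the gas phase wherever nothing else is named, with each barrier counted from the complex of the two partners.

We start at the reactant end and look at the two gaps that are to close, carbon to carbon and oxygen to carbon. In the calculation, 1% into the stretch of the path in which the bonds change, the electronic energy at B3LYP-D3(BJ)/def2-SVP in the gas phase stands at 5.1 kcal/mol above the complex of the two partners; C7-C2 is 2.73 Å long (bond order 0.05), O6-C5 is 2.45 Å long (0.09).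

Next we want the top of the path. As for its place, the transition state lies at 41% of the stretch of the path in which the bonds change. For its height we get a barrier of 11.7 kcal/mol in electronic energy above the complex of the two partners at B3LYP-D3(BJ)/def2-SVP in the gas phase. A single-point energy on the same geometry yields a barrier of 14.3 kcal/mol in electronic energy above the complex of the two partners at ωB97M-V/def2-TZVP//B3LYP-D3(BJ)/def2-SVP in the gas phase.

Now the matter of sequence, which is what we really want to know about a ring closure with two different ends. Which of the two contacts is the one to watch? According to the computed bond orders, along the path C7-C2 and O6-C5 change together.

That leaves the far end of the path. What we look at there is again the same two contacts, now as ring bonds, and the energy relative to where we began. Close to the product, 96% into the stretch of the path in which the bonds change, the electronic energy at B3LYP-D3(BJ)/def2-SVP in the gas phase stands at 33.7 kcal/mol below the complex of the two partners; C7-C2 is 1.62 Å long (bond order 0.92), O6-C5 is 1.42 Å long (1.04).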